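The bonds to be made and broken are named by the labels of `CC(=O)[N:6]=[S@:9](c1ccncc1)[CH2:4][C:8](C)=[CH2:5]>>CC(=O)[N:6]([CH2:5][C:8](C)=[CH2:4])[S:9]c1ccncc1`: C5-N6 is new on the product side, and C4-S9 is gone from it. The step drawn here, read from left to right, is a [2,3] rearrangement of an allyl sulfilimine to an N-allyl sulfenamide. Reactant and product are isomers, with one molecule on each side. On the left stands the neutral sulfilimine, in which S9 is a stereocentre as drawn. S9 is doubly bonded to N6 and carries the allyl chain at C4, along with a pyridine ring attached through the ring carbon opposite the ring nitrogen. N6 bears an acetyl group through its carbonyl carbon. The chain runs from C4 to C8, which carries a methyl group, and ends in the terminal methylene C5, joined to C8 by a double bond. The atoms N6, S9, C4, C8 and C5 form an open chain in the reactant, and its two ends, N6 and C5, are the pair joined by the new bond. On the right stands the neutral sulfenamide, in which N6 is bonded to the acetyl carbon, to S9 and to C5. The sulfur-nitrogen bond is drawn double on the left and single on the right, and S9 carries no stereo mark in the product. C8-C4 rises to a double bond, and C5-C8 drops to a single bond. C4 is the terminal methylene of the product, and C5 is the chain's point of attachment.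
Throughout this class one molecule becomes another; each reaction energy is the difference between the reactant and the product, each at its lowest located minimum: what the product side has, less what the reactant side has; a single level serves throughout, B3LYP-D3(BJ)/def2-SVP in the gas phase, for geometries and harmonic frequencies too. This step's reaction energy is -31.8 kcal/mol in electronic energy and -30.4 kcal/mol with zero-point energy: a correction of +1.4 kcal/mol. Every vibration keeps some energy even at absolute zero, its zero-point energy, and the correction is the change of that energy; as many molecules leave as entered, and what changes is how stiff the vibrations are. Across all classes, over 17,607 computed steps in which one molecule becomes another (none larger than 26 non-hydrogen atoms), the corrections have 0.0 kcal/mol as their median, and four in five of them lie from -0.9 kcal/mol to +1.9 kcal/mol; for a step whose class is not counted, that gives the rule by the count of molecules: the electronic reaction energy as it stands, margin 1.9 kcal/mol. The 70 steps counted for this class have their median correction at +1.1 kcal/mol, and four in five of the corrections lie between +0.6 kcal/mol and +1.3 kcal/mol; this step's own correction lies over that range. The reaction energy with zero-point energy of a further step of this class is estimated as its electronic reaction energy plus 1.1 kcal/mol, the margin being 0.5 kcal/mol, that range's farthest reach from its median, which covers at least four in five of the counted steps; it is the correction's spread that the margin measures: how accurate the reaction energy is at this level is another matter. This step by the count of molecules: -31.8 kcal/mol unchanged, against -30.4 kcal/mol from the calculation, a gap of 1.4 kcal/mol, inside the count's margin of 1.9 kcal/mol. With the class's median instead, -31.8 kcal/mol plus 1.1 kcal/mol makes -30.7 kcal/mol, 0.3 kcal/mol away from the computed -30.4 kcal/mol, inside the class's margin of 0.5 kcal/mol; the nearer estimate is the class's; a step beyond the end of the class's range that lies nearer the median can still lie inside the class's margin, which is that range's longer side. Oxidised sulfur needs a larger basis than def2-SVP. This step's electronic reaction energy is better taken from ωB97M-V/def2-TZVP, which on the same geometries gives -25.3 kcal/mol.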